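Look first at what sits on the reacting atoms. In `O=[N+]([O-])c1cccc([C:5]#[N+:1][O-:3])c1` the carbon C5 carries a benzene ring with a nitro group in the meta position, and C5, N1 and O3 lie in a row, N1 with a formal positive and O3 with a formal negative charge. In `COC(=O)[C:7]#[C:4]C(F)(F)F` the triple bond C4-C7 has a trifluoromethyl group on C4 and a methyl ester group on C7. What has to happen? C5-C4 forms and O3-C7 forms, and the product `COC(=O)[c:7]1[o:3][n:1][c:5](-c2cccc([N+](=O)[O-])c2)[c:4]1C(F)(F)F` holds a ring of five atoms.

How high would you put the climb with no computer at hand? The forecaster reasoned that the nitrile oxide acts as donor and that the nitro group tempers this. It reasoned that the ester and the trifluoromethyl group make the alkyne electron-poor, so that the barrier should be rather low. For the reaction energy, the forecaster argued that two pi bonds become two sigma bonds and that the formal charge separation disappears. It therefore expected a strongly exothermic step.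

Now a convention for everything that comes next: energies are given in electronic energy at ωB97M-V/def2-TZVP//B3LYP-D3(BJ)/def2-SVP in the gas phase, unless something else is named, and a barrier is counted from the separated molecules. For this saddle point the calculation finds a 9.4 kcal/mol barrier in electronic energy above the separated molecules at ωB97M-V/def2-TZVP//B3LYP-D3(BJ)/def2-SVP in the gas phase. On the height of the climb, the blind forecast of 10.0 kcal/mol for the barrier in electronic energy above the separated molecules at ωB97M-V/def2-TZVP//B3LYP-D3(BJ)/def2-SVP in the gas phase came out 0.6 kcal/mol too high, which counts as a hit. The blind forecast of -63.0 kcal/mol for the reaction energy in electronic energy between the separate, relaxed molecules of the two sides at ωB97M-V/def2-TZVP//B3LYP-D3(BJ)/def2-SVP in the gas phase came out 25.5 kcal/mol too high.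

Is that the only number you can call the barrier? There are several. With vibrations in their ground state included you get a 9.7 kcal/mol barrier in electronic energy with zero-point energy above the separated molecules at ωB97M-V/def2-TZVP//B3LYP-D3(BJ)/def2-SVP in the gas phase. The enthalpy of activation is the enthalpy of the saddle point minus that of the starting molecules, thermal energy included. Here it comes out as a 9.5 kcal/mol barrier in enthalpy above the separated molecules at ωB97M-V/def2-TZVP//B3LYP-D3(BJ)/def2-SVP in the gas phase. What about free energy? The same saddle point then has a 23.8 kcal/mol barrier in free energy (harmonic, 1 atm) above the separated molecules at ωB97M-V/def2-TZVP//B3LYP-D3(BJ)/def2-SVP in the gas phase. Treat the low modes differently and you read a 24.8 kcal/mol barrier in free energy (low modes after Grimme, 1 atm) above the separated molecules at ωB97M-V/def2-TZVP//B3LYP-D3(BJ)/def2-SVP in the gas phase. Change the standard state and you have a 22.0 kcal/mol barrier in free energy (harmonic, 1 M) above the separated molecules at ωB97M-V/def2-TZVP//B3LYP-D3(BJ)/def2-SVP in the gas phase.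

Which numbers do other levels return? Keep the structures fixed: on the geometries optimised at B3LYP-D3(BJ)/def2-SVP, the saddle point's and those of the minima on both sides, the barrier in electronic energy above the separated molecules in the gas phase comes to 5.5 kcal/mol at B3LYP-D3(BJ)/def2-SVP, 4.1 kcal/mol at B3LYP-D3(BJ)/6-31G(d), 10.3 kcal/mol at M06-2X/6-311+G(d,p), 5.9 kcal/mol at PBE0-D3(BJ)/def2-SVP and 9.4 kcal/mol at ωB97M-V/def2-TZVP. Against the geometry's own level, going from B3LYP-D3(BJ)/def2-SVP to M06-2X/6-311+G(d,p)//B3LYP-D3(BJ)/def2-SVP, in electronic energy in the gas phase, raises the barrier, counted from the separated molecules, by 4.9 kcal/mol. Likewise, going from B3LYP-D3(BJ)/def2-SVP to B3LYP-D3(BJ)/6-31G(d)//B3LYP-D3(BJ)/def2-SVP, in electronic energy in the gas phase, lowers the barrier, counted from the separated molecules, by 1.3 kcal/mol. Finally, going from B3LYP-D3(BJ)/def2-SVP to PBE0-D3(BJ)/def2-SVP//B3LYP-D3(BJ)/def2-SVP, in electronic energy in the gas phase, moves the barrier, counted from the separated molecules, by 0.4 kcal/mol, which counts as about the same.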